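`Clc1ccc2c(c1)[C:9](=[O:3])[C@@H](Br)CCO2.[FeH2:8]<-1<-2(<-[C-]#[O+])<-[P:6](CC[NH:7]1CC[P:1]2(C)C)(C)C`

I begin at the metal, with the groups around Fe8. Here is the step: `Clc1ccc2c(c1)[C:9](=[O:3])[C@@H](Br)CCO2.[FeH2:8]<-1<-2(<-[C-]#[O+])<-[P:6](CC[NH:7]1CC[P:1]2(C)C)(C)C>>[FeH+:8]<-1<-2(<-[P:6](CC[NH:7]1CC[P:1]2(C)C)(C)C)<-[C-]#[O+].Clc1ccc2c(c1)[C@@H:9]([O-:3])[C@@H](Br)CCO2`. Behind both energies and geometries stands OrbMol v2, which is a neural network potential. In the starting complex Fe8 carries carbon monoxide and an amine pincer with two dimethylphosphino arms. Ethylene chains join N7 to P1 and to P6. Hydrogens H8a and H8b sit on Fe8 as well, and H7 sits on N7. In the drawing an arrow marks a bond for which the ligand gives both electrons. The partner is a ketone. C9 carries O3, a bromine sits on the neighbouring ring carbon, and a chlorine sits on the benzene ring. The same ring that holds C9 also holds an ether oxygen. In the drawing C9-H8b forms while Fe8-H8b breaks. In the drawn end, Fe8 carries a positive charge, O3 carries a negative one, and C9 is a stereocentre. In kind, the step is a hydride transfer from iron to a carbonyl carbon, which gives an ion pair.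

Now my questions. Are the partners apart at the start? At the start the two drawn molecules form a single complex. Do I get bond lengths for the two end points? No bond lengths are given for the start and the end, as too few were checked. Which spin state do I take? The complex was taken as a singlet throughout. What becomes of H8b after it reaches C9? It is not drawn, but at the end H8b is still held by Fe8 as well. And where does H7 go? At the end H7 is still on N7 and holds O3, and the two ions lie together as a pair.

I follow H8b first. C9-H8b is 1.68 Å at the saddle point, and at the transition state Fe8-H8b comes to 1.65 Å. Then I turn to O3 and H7. O3-C9 is 1.24 Å in the transition state. At the transition state O3···H7 measures 1.84 Å, and N7-H7 stands at 1.03 Å at the saddle. Then I check what stays on the metal. Fe8-H8a stands at 1.54 Å in the transition state. Fe8-P1 stands at 2.20 Å at the saddle point, and Fe8-P6 stands at 2.18 Å in the transition structure.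

Now I take the energies. OrbMol v2 aims to copy ωB97M-V/def2-TZVPD; a small network trained at this level on like steps corrected the electronic energies. Zero-point energy is left out of the electronic energies, while a hydrogen moves in this step. The measure is gas-phase electronic energy, from the first minimum. This step has a 3.4 kcal/mol barrier. One arrangement and conformer of the partners was followed, and a lower one is not ruled out. The step ends 2.9 kcal/mol below its start. That leaves a return barrier of 6.3 kcal/mol.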